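At the reactant end of the path, before any bond has started to change, two molecules stand intact. The reaction as drawn is `O=C/[CH:2]=[CH:6]/Cl.FC(F)(F)[C:4](=[O:1])[O:9][OH:5]>>O=C[C@H:2]1[C@H:6](Cl)[O:5]1.FC(F)(F)[C:4]([OH:1])=[O:9]`. The step drawn here, read from left to right, is an epoxidation of an alkene by a peracid (the Prilezhaev reaction).

What does the alkene bear at its reacting atoms? The alkene `O=C/[CH:2]=[CH:6]/Cl` is a chain of three carbons, with C2 and C6 joined by the double bond. C2 bears a formyl group and one hydrogen. C6 bears a chlorine atom and one hydrogen. So each of the two reacting carbons carries one group other than hydrogen, and the two groups differ.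

What does the peracid bring? The peracid `FC(F)(F)[C:4](=[O:1])[O:9][OH:5]` reads as a chain of five atoms: O1, C4, O9, O5, H5. O1 is doubly bonded to C4, O9 is singly bonded to C4, and O9 is joined to O5, which bears H5. C4 also bears the trifluoromethyl group, next to the reacting atoms of this chain.

Where does O5 go? It passes to the alkene. C2-O5 forms and C6-O5 forms, and C2-C6 drops to a single bond. The product `O=C[C@@H:2]1[O:5][C@H:6]1Cl` has a ring of three atoms, C2, C6 and O5. The formyl group remains on C2 and the chlorine atom remains on C6.

Where does H5 go? O5-H5 breaks and H5-O1 forms. The hydrogen therefore ends on the oxygen that was the carbonyl oxygen of the peracid.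

What becomes of the rest of the peracid? O5-O9 breaks. O9-C4 rises to a double bond and C4-O1 drops to a single bond. The product `[O:9]=[C:4]([OH:1])C(F)(F)F` is thus a carboxylic acid in which O9 is the carbonyl oxygen and O1 bears the former H5, with the trifluoromethyl group still on C4.

How many bonds are involved? Three form: C2-O5, C6-O5 and H5-O1. Two break: O5-H5 and O5-O9. Three change their order: C2-C6, O9-C4 and C4-O1. All eight belong to this one step.

How far along the path between these two ends does the saddle point lie?

Energies are electronic, at B3LYP-D3(BJ)/def2-SVP in the gas phase, counted from the complex of the two partners; how far a bond has come means the share made of its change in Wiberg bond order between the path's two ends. This step's barrier is 23.6 kcal/mol and its reaction energy -51.3 kcal/mol. The saddle point in numbers: C2-O5 1.88 Å (bond order 0.41), C6-O5 2.28 Å (bond order 0.22), H5-O1 1.64 Å (bond order 0.14), O5-H5 1.01 Å (bond order 0.71) and O5-O9 1.88 Å (bond order 0.46). There the several forming and breaking bonds have come 29% of their way on the mean; in its class, 120 steps computed alike, the median is 28% and eight of ten lie between 23% and 32%: this step lies inside that span. Halved at the median of their reaction energies, -52.6 kcal/mol, these steps show a median of 27% at the saddle points of the more downhill half and of 29% in the other half: in this class the bonds have come less far at the saddle points of the more downhill steps; this step is of the less downhill half. Three classes, computed alike and ordered by their median reaction energies, each with that median and, behind it, the median of how far the bonds have come at its saddle points: this step's class, 120 steps: -52.6 kcal/mol, 28%; a cycloreversion of a primary ozonide to a carbonyl oxide and a carbonyl compound, 32 steps: -10.1 kcal/mol, 54%; a retro-Diels-Alder loss of an alkyne from a 7-oxanorbornadiene to a furan, 90 steps: +11.2 kcal/mol, 60%. Within 5 points of the median of this step's class: there lie eight of ten or more of its steps, and so much a next step of the class has to allow for; less far the more downhill that next step is.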